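Read from the structures of `O=[S@@:2](c1ccccc1Cl)[O:8][CH2:4][CH:3]=[CH2:9]>>O=[S:2](c1ccccc1Cl)([CH2:9][CH:3]=[CH2:4])=[O:8]`, the sulfur S2 of the reactant carries three groups: an aryl ring with a chlorine on the ring carbon next to the one bonded to S2, an unlabelled doubly bonded oxygen, and O8, which links it to the allyl chain. The step drawn here, read from left to right, is a [2,3] rearrangement of an allyl sulfinate to an allyl sulfone. S2 is drawn as a stereocentre. O8 is singly bonded to S2 and to the methylene carbon C4; C4 is joined to the CH carbon C3, and C3 has a double bond to the terminal methylene carbon C9. In this step C9-S2 forms and C4-O8 breaks. C9-C3 drops to a single bond, C3-C4 rises to a double bond, and O8-S2 rises to a double bond. At the saddle point the reacting atoms S2, O8, C4, C3 and C9 form a ring of five atoms. New in the product are the carbon-sulfur bond to C9, a second doubly bonded oxygen on S2, and a terminal alkene ending in C4.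

B3LYP-D3(BJ)/def2-SVP, gas phase, for energies, geometries and harmonic frequencies alike; in this class one molecule passes through the saddle point, and both barriers count from the reactant at its lowest located minimum. The zero-point energy is the vibrational energy left at absolute zero; the saddle point's share less the starting point's is added to the electronic barrier. This step's barrier: 34.4 kcal/mol in electronic energy, 33.5 kcal/mol with zero-point energy; the correction is -0.9 kcal/mol. Counted over 98 of the class's steps, the correction has a median of -1.2 kcal/mol; the middle four fifths reach from -1.5 kcal/mol to -0.9 kcal/mol; the step told here lies at the upper end of that range. A margin of 0.3 kcal/mol around the electronic barrier less 1.2 kcal/mol took in at least four in five of these steps: keep it for a further step. Here: 34.4 kcal/mol less 1.2 kcal/mol leaves 33.2 kcal/mol, against 33.5 kcal/mol computed: 0.3 kcal/mol apart, inside the margin.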